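The step is `C[C@@H:1]1[CH:2]=[CH:3][O:6]1>>C/[CH:1]=[CH:2]/[CH:3]=[O:6]`. C1 carries the methyl group and is bonded to O6 and C2. C2 and C3 share the double bond of the ring. C3 is bonded to O6. The drawn ring has four atoms. On the right the ring is gone, and I read an open chain with the methyl group still on C1. So O6-C1 breaks. O6-C3 rises to a double bond. C2-C1 rises to a double bond. C3-C2 drops to a single bond.

As drawn, from left to right, this step is a four-electron ring opening of a 2H-oxete.

What should the climb look like from the structures? The forecaster reasoned that the ring oxygen would weaken its bond to C1. It reasoned that the oxygen lone pairs would help that bond break. It thought the methyl group on C1 should lower the barrier a little. The forecaster expected a barrier clearly lower than for the all-carbon ring opening.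

And the far side of the step? The forecaster judged that swapping a carbon-oxygen single bond and a carbon-carbon double bond for a carbon-oxygen double bond and a carbon-carbon single bond would be favorable. It expected conjugation between the alkene and the aldehyde to add further stabilization. It expected the step to run downhill.

Now I need numbers, and I fix the convention. Energies are given in electronic energy at ωB97M-V/def2-TZVP//B3LYP-D3(BJ)/def2-SVP in the gas phase, unless something else is named, and a barrier is counted from the reactant at its lowest located minimum.

How high is the climb? The calculation gives a barrier in electronic energy above the reactant at its lowest located minimum at ωB97M-V/def2-TZVP//B3LYP-D3(BJ)/def2-SVP in the gas phase that comes to 25.7 kcal/mol.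

The blind forecast of 22.0 kcal/mol for the barrier in electronic energy above the reactant at its lowest located minimum at ωB97M-V/def2-TZVP//B3LYP-D3(BJ)/def2-SVP in the gas phase lies 3.7 kcal/mol under the calculated value.

I keep the geometries and change the method. On the geometries optimised at B3LYP-D3(BJ)/def2-SVP, the saddle point's and those of the minima on both sides, the barrier in electronic energy above the reactant at its lowest located minimum in the gas phase comes to 23.0 kcal/mol at B3LYP-D3(BJ)/def2-SVP, 29.7 kcal/mol at M06-2X/6-31G(d), 28.5 kcal/mol at M06-2X/def2-TZVP and 25.7 kcal/mol at ωB97M-V/def2-TZVP.

I want the shifts as well. Set against B3LYP-D3(BJ)/def2-SVP, M06-2X/6-31G(d)//B3LYP-D3(BJ)/def2-SVP raises the barrier, counted from the reactant at its lowest located minimum, by 6.6 kcal/mol, both in electronic energy in the gas phase. Beside that I put the second shift: set against B3LYP-D3(BJ)/def2-SVP, M06-2X/def2-TZVP//B3LYP-D3(BJ)/def2-SVP raises the barrier, counted from the reactant at its lowest located minimum, by 5.5 kcal/mol, both in electronic energy in the gas phase.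

I go on to the end of the step. The path closes with a reaction energy in electronic energy between the minima at the two ends of the path at ωB97M-V/def2-TZVP//B3LYP-D3(BJ)/def2-SVP in the gas phase that comes to -24.1 kcal/mol. A second figure for that span is a reaction energy in electronic energy between the minima at the two ends of the path at B3LYP-D3(BJ)/def2-SVP in the gas phase that comes to -28.4 kcal/mol. One figure remains, and I note a reaction energy in electronic energy between the separate, relaxed molecules of the two sides at ωB97M-V/def2-TZVP//B3LYP-D3(BJ)/def2-SVP in the gas phase that comes to -25.8 kcal/mol.

The blind forecast of -34.0 kcal/mol for the reaction energy in electronic energy between the separate, relaxed molecules of the two sides at ωB97M-V/def2-TZVP//B3LYP-D3(BJ)/def2-SVP in the gas phase lies 8.2 kcal/mol under the calculated value.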